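What can be read off the drawing before any number is asked for? The reactant `[H]/N=[C:2]1\[N:9]=[CH:6][C:7]1=C` is a ring of four atoms: C2, N9, C6 and C7. C2 carries an exocyclic imine nitrogen with its hydrogen, C7 carries an exocyclic methylene group, and C6 bears one hydrogen and is doubly bonded to N9. The product `C=[C:7]=[CH:6][N:9]=[C:2]=N` is an open chain. One bond breaks, C2-C7. In the drawings C7-C6 rises to a double bond, C6-N9 drops to a single bond, and C2-N9 rises to a double bond. C7 thus ends as the middle carbon of an allene unit, and C2 as the middle carbon between two nitrogen atoms. At the transition state the reacting atoms form a ring of four atoms.

What would one expect from that alone? The forecaster reasoned that four electrons would shift around the small ring in a single motion, so no intermediate should appear. The forecaster argued that the squeezed ring and the two cumulated units of the product should pull the barrier down. It reasoned that the turning of the two exocyclic groups and the cleavage of a true carbon-carbon bond should push it up again. The forecaster pictured a saddle point with the ring bond stretched but the cumulated ends only partly shaped, so it expected a central transition state.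

Before following the path, two conventions have to be known. For the energies: energies are given in electronic energy at B3LYP-D3(BJ)/def2-SVP in the gas phase, unless something else is named, and a barrier is counted from the minimum at the reactant end of the path. For the bonds: the bond orders are of Wiberg's kind, in the IAO basis.

Where do the atoms stand at the reactant end of the stretch, and what has been paid there? The ring bond is the thing to look at: 3% into the stretch of the path in which the bonds change, the electronic energy at B3LYP-D3(BJ)/def2-SVP in the gas phase stands at 7.7 kcal/mol above the minimum at the reactant end of the path; C2-C7 is 1.62 Å long (bond order 0.91).

Where on this stretch does the top lie? In the calculation, the transition state comes at 63% of the stretch of the path in which the bonds change. On the placement, the blind forecast that the transition state would be central does not hold: judged by how far the bond changes have come, the transition state is late.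

How high is that top? The path's own level yields a barrier in electronic energy above the minimum at the reactant end of the path at B3LYP-D3(BJ)/def2-SVP in the gas phase that comes to 37.8 kcal/mol. A single-point check on the same geometries brings a barrier in electronic energy above the minimum at the reactant end of the path at ωB97M-V/def2-TZVP//B3LYP-D3(BJ)/def2-SVP in the gas phase that comes to 41.1 kcal/mol. Set against the height of the path, the blind forecast of 27.0 kcal/mol for the barrier in electronic energy above the minimum at the reactant end of the path at B3LYP-D3(BJ)/def2-SVP in the gas phase was 10.8 kcal/mol too low.

What remains of the ring bond at the product end of the stretch, and where does the energy stand there? The same pair of carbon atoms is the place to look again: 99% into the stretch of the path in which the bonds change, the electronic energy at B3LYP-D3(BJ)/def2-SVP in the gas phase stands at 23.8 kcal/mol above the minimum at the reactant end of the path; C2-C7 is 2.31 Å long (bond order 0.11).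

Is there any stop on the way between these ends? The blind forecast that the path would run in one stage holds: the path runs in one stage.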